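How far along its path does the saddle point of this step lie, and where does that place it among the steps of its class?

Start at the reactant end of the path, with every bond still as drawn: `C[C:4]#[N+:5][N-:9][C:2](OC(F)(F)F)=[CH2:8]>>C[C:4]1=[N:5][N:9]=[C:2](OC(F)(F)F)[CH2:8]1`. As drawn, from left to right, this step is a 1,5-electrocyclisation of an N-vinyl nitrile imine.

Read the reactant along its chain, one atom at a time. A methyl group is attached to C4. C4 is joined by a triple bond to N5, which carries the formal positive charge. N5 is joined by a single bond to N9, which carries the formal negative charge. N9 is joined by a single bond to C2, and C2 is joined by a double bond to C8. That gives an open stretch of five atoms in a row, with C4 at one end and C8 at the other, and the two formal charges stand side by side in the middle of the stretch, so the molecule as a whole has no net charge.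

Now the groups on that stretch. C2 carries a trifluoromethoxy group, bound through its oxygen, and the carbon of that group holds three fluorines. C8 is a methylene end, with two hydrogens and no other group. N5 and N9 carry no substituent. Of the five atoms, then, two bear a group: C4 has the methyl group and C2 has the trifluoromethoxy group. C8 has C2 as its neighbour, and so does N9, which puts the oxygen substituent next to both of them.

Turn to the other end of the reaction. The product is a ring of five atoms, running C4, N5, N9, C2, C8 and back to C4, and it has no formal charges. The methyl group is still on C4, the trifluoromethoxy group is still on C2, and C8 still holds its two hydrogens, now as the ring's methylene group.

Which bonds must change to get from the chain to the ring? One bond forms, and none is drawn as breaking. The new bond is C4-C8, which joins the two ends of the stretch. N9-N5 is drawn single on both sides. C2-C8 drops to a single bond. N9-C2 rises to a double bond. C4-N5, triple in the reactant, is a double bond in the product.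

Energies are electronic, at B3LYP-D3(BJ)/def2-SVP in the gas phase, counted from the minimum at the reactant end of the path; how far a bond has come means the share made of its change in Wiberg bond order between the path's two ends. The step has a barrier of 17.4 kcal/mol and a reaction energy of -38.6 kcal/mol. The saddle point has C4-C8 at 2.43 Å (bond order 0.32). The forming bond has come 26% of its way at the saddle point; the 104 steps of its class computed alike show a median of 26%, eight of ten between 25% and 28%: this step lies at that median. Cut in two at their median reaction energy, -39.9 kcal/mol, these steps stand so: the more downhill half has its saddle points at a median of 26%, the other half at 27%: within a point of each other: in this class the two halves do not part; this step is of the less downhill half. Its class beside two others computed alike, in the order of their median reaction energies; each gives that median and the median of how far the bonds have come at the saddle points: this step's own class, 104 steps: -39.9 kcal/mol, 26%; 126 steps of the kind a Chapman rearrangement: -18.7 kcal/mol, 46%; 256 steps of the kind a loss of dinitrogen from a 2,5-disubstituted tetrazole to a nitrile imine: +19.1 kcal/mol, 68%. In this step's class the bonds have come within 2 points of the class's median in eight of ten or more of the steps: so much to allow for on a next step of the class. This step's reaction energy is better taken from ωB97M-V/def2-TZVP, which on the same geometries gives -48.9 kcal/mol. At ωB97M-V/def2-TZVP the median reaction energy for this step's class would be about -51 kcal/mol in place of -39.9 kcal/mol.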